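In the reactant `[H]/N=[C:7](C)\[N:8]=[C:3](\C)[O:6]C` a chain of two carbon-nitrogen double bonds is joined through N8. C7 bears a methyl group and an imino nitrogen that carries a hydrogen, and it is linked to N8 by a single bond. N8 is doubly bonded to C3, which bears a methyl group of its own and the methoxy oxygen O6. The products are `[H]/N=[C:7](/C)[O:6]C` and `C[C:3]#[N:8]`. For the methoxy group to end up on C7, C7-O6 forms, C3-O6 breaks and C7-N8 breaks. The C3-N8 bond, drawn double in the reactant, is drawn triple in the nitrile. The reacting atoms C7, N8, C3 and O6 form a ring of four atoms at the transition state.

From the structures alone, a forecaster expected a costly step, since a small ring should force the oxygen to bridge two carbons at once with poor overlap. The forecaster reasoned that the lone pairs on O6 could engage C7 and so soften the cost. It reasoned that the methyl groups and the imino nitrogen on C7 would help as well, and it expected a barrier moderated by these effects. On sequence, the forecaster expected the oxygen transfer to come first, with O6 beginning to bond to C7 while its bond to C3 lengthened. The forecaster thought that C7-N8 would give way last, driven by the conversion of N8 into a nitrile nitrogen. The forecaster pictured a transition state midway through the changes, and it expected two recognisable stages around a single saddle.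

Two conventions are needed to follow the path. For the energies, what follows is electronic energy at B3LYP-D3(BJ)/def2-SVP in the gas phase wherever nothing else is named, with each barrier counted from the minimum at the reactant end of the path. For the bonds, by bond order is meant the Wiberg bond order in the IAO basis.

At the reactant end the thing to look at is the gap between O6 and C7, set beside the two bonds that are still to break: 1% into the stretch of the path in which the bonds change, the electronic energy at B3LYP-D3(BJ)/def2-SVP in the gas phase stands at 6.8 kcal/mol above the minimum at the reactant end of the path; C7-O6 is 2.55 Å long (bond order 0.01), C7-N8 is 1.42 Å long (1.02), C3-O6 is 1.38 Å long (0.99).

Next comes the top of the profile. The climb comes out as a 70.0 kcal/mol barrier in electronic energy above the minimum at the reactant end of the path at B3LYP-D3(BJ)/def2-SVP in the gas phase. A single-point energy on the same geometry gives a 69.9 kcal/mol barrier in electronic energy above the minimum at the reactant end of the path at ωB97M-V/def2-TZVP//B3LYP-D3(BJ)/def2-SVP in the gas phase. On the height of the saddle, the blind forecast of 40.0 kcal/mol for the barrier in electronic energy above the minimum at the reactant end of the path at B3LYP-D3(BJ)/def2-SVP in the gas phase lies 30.0 kcal/mol under the calculated value.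

Where does this saddle lie along the stretch? In the calculation, the transition state lies at 68% of the stretch of the path in which the bonds change. The blind forecast that the transition state would be central holds: judged by how far the bond changes have come, the transition state is central.

Beyond the saddle the same three distances are worth a second look, now with O6 between its old and its new carbon: 75% into the stretch of the path in which the bonds change, the electronic energy at B3LYP-D3(BJ)/def2-SVP in the gas phase stands at 66.0 kcal/mol above the minimum at the reactant end of the path; C7-O6 is 1.74 Å long (bond order 0.59), C7-N8 is 2.07 Å long (0.21), C3-O6 is 1.89 Å long (0.27).

How do the three changes stand to one another along the path? The midpoints of the individual changes give the information available: C7-N8 is half changed at 60% of the stretch of the path in which the bonds change, C3-O6 is half changed at 64% of that stretch, and C7-O6 is half changed at 71% of that stretch. As for the sequence of the new bond and the chain cleavage, the blind forecast that C7-O6 would change before C7-N8 along the path has the numbers leaning against it: they put C7-N8 ahead, though not by enough on every measure for a firm call. Concerning the number of stages, the forecast that the path would run in two stages does not hold: along the path the bonds change in one stage.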